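Start with the drawing, and trust nothing else yet: `C[C:9](/[CH:3]=[CH:6]/c1ccccn1)=[N+:4]=[N-:5]>>C[C:9]1=[CH:3][C@H:6](c2ccccn2)[N:5]=[N:4]1`. What sits where? C9 carries a methyl group and the diazo unit, with N4 bonded to it and N5 at the open end. N4 bears the formal positive charge and N5 the formal negative one. C3, next along the chain, carries one hydrogen and no other group. C6 carries a hydrogen and the pyridine ring, joined through the ring carbon next to the ring nitrogen.

What has to change? The new bond is C6-N5. C3-C6 and C9-N4 drop to single bonds, and C3-C9 rises to a double bond. The product as drawn holds a five-membered ring with the pyridine ring as a substituent, and it carries no formal charges. As drawn, from left to right, this step is a 1,5-electrocyclisation of a vinyldiazo compound to a 3H-pyrazole.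

That much the drawing settles, and it says nothing about energy. What has to be known next? How high does the path climb between its two ends? Does that height have one value, or does it depend on how the energy is worked out? A barrier is a difference, and a difference quoted bare tells nobody what was subtracted from what.

The terms come before the figure: unless something else is named, barriers are counted from the minimum at the reactant end of the path and given in electronic energy, in the gas phase, at ωB97M-V/def2-TZVP//B3LYP-D3(BJ)/def2-SVP. For this step the calculation finds a barrier of 23.3 kcal/mol at ωB97M-V/def2-TZVP//B3LYP-D3(BJ)/def2-SVP in the gas phase, in electronic energy, above the minimum at the reactant end of the path.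

Is that figure tied to the method? One test leaves every structure where it stands and changes the method alone. On the geometries optimised at B3LYP-D3(BJ)/def2-SVP, the saddle point's and those of the minima on both sides, the barrier in electronic energy above the minimum at the reactant end of the path in the gas phase comes to 23.1 kcal/mol at B3LYP-D3(BJ)/def2-SVP, 21.1 kcal/mol at B3LYP-D3(BJ)/6-31G(d), 22.5 kcal/mol at B3LYP-D3(BJ)/def2-TZVP, 26.4 kcal/mol at M06-2X/def2-TZVP and 23.3 kcal/mol at ωB97M-V/def2-TZVP.

A sceptic still wants each value held against one fixed reference, and the natural reference is the level of the geometries themselves. Staying with the same functional, in electronic energy in the gas phase, the change from B3LYP-D3(BJ)/def2-SVP to B3LYP-D3(BJ)/6-31G(d)//B3LYP-D3(BJ)/def2-SVP lowers the barrier, counted from the minimum at the reactant end of the path, by 2.0 kcal/mol. Still with that functional, in electronic energy in the gas phase, the change from B3LYP-D3(BJ)/def2-SVP to B3LYP-D3(BJ)/def2-TZVP//B3LYP-D3(BJ)/def2-SVP moves the barrier, counted from the minimum at the reactant end of the path, by 0.6 kcal/mol: the two values count as about the same. A change of functional is the remaining comparison: in electronic energy in the gas phase, the change from B3LYP-D3(BJ)/def2-SVP to M06-2X/def2-TZVP//B3LYP-D3(BJ)/def2-SVP raises the barrier, counted from the minimum at the reactant end of the path, by 3.3 kcal/mol.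

One question is left: where does the step lead, and is that figure tied to the method as well? The step has a -1.8 kcal/mol reaction energy at B3LYP-D3(BJ)/def2-SVP in the gas phase, in electronic energy, between the minima at the two ends of the path. The calculation also finds a -12.1 kcal/mol reaction energy at ωB97M-V/def2-TZVP//B3LYP-D3(BJ)/def2-SVP in the gas phase, in electronic energy, between the minima at the two ends of the path.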